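Start with what hangs on the reacting atoms. In `COC/[CH:5]=[S+:4]/[O-:9]`, C5 carries one hydrogen and a methoxymethyl group, which is a methylene joined through an ether oxygen to a methyl. C5 is double-bonded to S4, and S4 carries O9 and no other group. The formal charges stand on these two atoms as drawn: plus on S4, minus on O9. The methoxymethyl group stands trans to O9 across the double bond. The other molecule, `FC(F)(F)[C:2]#[CH:1]`, is an alkyne with one hydrogen on C1 and the trifluoromethyl group on C2, so the two ends of its triple bond are different.

Those two alkyne carbons meet the two ends of the carbon-sulfur-oxygen chain, and two bonds form. C5-C2 forms between the carbon of the chain and the alkyne carbon that bears the trifluoromethyl group. O9-C1 forms between the oxygen of the chain and the alkyne carbon that bears the hydrogen. C5-S4 drops to a single bond, and C2-C1 drops to a double bond. The sulfur-oxygen link S4-O9 is drawn as a single line on both sides of the arrow, and the product as drawn carries no formal charges.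

The product, `COC[C@H:5]1[S:4][O:9][CH:1]=[C:2]1C(F)(F)F`, holds a five-membered ring of three carbons, one sulfur and one oxygen. Going round it, C5 is joined to S4, S4 to O9, O9 to C1, C1 to C2, and C2 to C5. The methoxymethyl group stays on C5, which still has its hydrogen and is drawn as a stereocentre. The trifluoromethyl group stays on C2, one end of the ring's double bond, and C1 at the other end keeps its hydrogen and now carries O9. The two groups end up on neighbouring ring carbons, and S4 sits in the ring between C5 and O9.

This reaction's class has a card, which rests on 49 reactions of our own computing; each is, as drawn, a 1,3-dipolar cycloaddition of a sulfine (a thiocarbonyl oxide) to an alkyne, and has a path that joins its two ends; all of them are computed here along the path that bonds the substituted carbon of the alkyne to the carbon end of the dipole, and vary in the group trans to the oxygen on the thiocarbonyl S-oxide's hydrogen-bearing carbon and in the group on the triple bond. Energies are electronic energies at ωB97M-V/def2-TZVP//B3LYP-D3(BJ)/def2-SVP in the gas phase; a barrier counts from the separated molecules. Eight of ten barriers of the card lie between 14.8 kcal/mol and 23.4 kcal/mol; the median is 16.8 kcal/mol. With each member left out in turn, the median of the others misses its barrier by 2.6 kcal/mol on the mean and comes within two kcal/mol for 53% of them. This reaction's own estimate, made without it, is 16.9 kcal/mol. Calculated, the barrier is 15.9 kcal/mol. Among the card's barriers this one lies inside the span that holds eight of ten. The estimate is 1.0 kcal/mol too high; this miss is smaller than the card's mean error, 2.6 kcal/mol. At the saddle point, C5-C2 measures 2.29 Å to 2.43 Å in eight of ten of the card's reactions, 2.35 Å by the card's estimate and 2.37 Å in the calculation; O9-C1 measures 1.92 Å to 2.09 Å in eight of ten of the card's reactions, 2.02 Å by the card's estimate and 2.02 Å in the calculation. As judged by how far its bonds have changed, the saddle point is early.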